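`[H]/[N:1]=[C:2](/[C:5](N)=[N:7]/C)[N:4](C)N`

Bonds to make and break in this step, N4-N7 and N4-C2: `[H]/[N:1]=[C:2](/[C:5](N)=[N:7]/C)[N:4](C)N>>C[N:7]([C:5](N)=[C:2]=[NH:1])[N:4](C)N`. A nitrogen-nitrogen bond forms, a carbon-nitrogen bond breaks, a carbon-carbon single bond becomes a double bond and a carbon-nitrogen double bond becomes a single bond: this pattern the step shares with the other members of its class, steps that start from one molecule, all from a public data set, all recomputed at one level. The sorting looks at the changing bonds and at which of them share an atom, at nothing beyond in the molecule; the members hold up to 9 non-hydrogen atoms.

The reactant is one open-chain molecule built around a C2-C5 single bond. C2 bears three neighbours: C5, N4 and N1, which is joined to C2 by a double bond and carries one hydrogen. C5 bears an amino group and a double bond to N7, and N7 carries a methyl group. Besides C2, N4 bears a methyl group and an amino group. The amino group on N4 is a nitrogen-nitrogen single bond already present in the reactant, separate from the one to be made. Along the chain N4, C2, C5, N7, the two nitrogens stand at opposite ends, with the two carbons between them. N4-C2 breaks and N4-N7 forms. C5-N7 drops to a single bond and C2-C5 rises to a double bond. At the saddle point four of the five labelled atoms form a ring, and the fifth lies outside it. New in the product is a run of three linked nitrogens, the amino nitrogen, N4 and N7, with N7 now bearing C5, its methyl group and N4. C2 now has two neighbours only, C5 and N1, with a double bond to each, a ketenimine unit whose C5 end bears the amino group and N7.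

The two barriers are taken from the minimum at the reactant end of the path; one level serves throughout, B3LYP-D3(BJ)/def2-SVP in the gas phase, for geometries and harmonic frequencies too; in this class one molecule passes through the saddle point. Zero-point energy is what a molecule's vibrations keep at absolute zero; a barrier takes in its change from starting point to saddle point. In electronic energy the barrier is 97.4 kcal/mol, with zero-point energy 94.4 kcal/mol: this step's correction comes to -3.0 kcal/mol. In the 56 steps counted for this class the median correction is -2.1 kcal/mol, four in five from -2.8 kcal/mol to -1.5 kcal/mol; this step's correction lies under that range. To estimate a further step of this class, take 2.1 kcal/mol off its electronic barrier and expect to be within 0.7 kcal/mol, as for at least four in five counted steps. Applied here the rule yields 95.3 kcal/mol, the calculation 94.4 kcal/mol; that leaves 0.9 kcal/mol, which is outside the margin.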